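`C[S@:6]([CH2:1][C:7](Cc1ccccc1)=[CH2:3])=[O:2]`

Sulfur S6 has three neighbours as drawn: a methyl group, the oxygen O2 and the methylene carbon C1. C1 is bonded to C7, and C7 bears a benzyl group and the terminal methylene C3 through a double bond. The reaction as drawn is `C[S@:6]([CH2:1][C:7](Cc1ccccc1)=[CH2:3])=[O:2]>>C[S:6][O:2][CH2:3][C:7](Cc1ccccc1)=[CH2:1]`.

Which bonds change? The new bond C3-O2 forms and C1-S6 breaks. C7-C1 rises to a double bond, while C3-C7 and S6-O2 each drop to a single bond. At the transition state the reacting atoms form a ring of five atoms. The step drawn here, read from left to right, is a [2,3]-sigmatropic rearrangement of an allylic sulfoxide or selenoxide (the Mislow-Evans type).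

What should the barrier and the reaction energy be, judged from the structures alone? The forecaster reasoned that bond breaking and bond making would run together through a cyclic array of electrons, and that this would ease the climb. The benzyl group was thought to contribute little electronically. The forecaster argued that the polarized sulfur-oxygen bond of the reactant would be worth more than the sulfur-oxygen single bond of the product. It reasoned that a carbon-oxygen bond in place of a carbon-sulfur bond would repay that loss only in part. The product should then lie above the reactant.

How high is the barrier? The setting, unless another is named: electronic energy, ωB97M-V/def2-TZVP//B3LYP-D3(BJ)/def2-SVP, the gas phase, with a barrier measured from the reactant at its lowest located minimum. The calculation finds a 29.3 kcal/mol barrier at ωB97M-V/def2-TZVP//B3LYP-D3(BJ)/def2-SVP in the gas phase, in electronic energy, above the reactant at its lowest located minimum. The blind forecast of 23.0 kcal/mol for the barrier in electronic energy above the reactant at its lowest located minimum at ωB97M-V/def2-TZVP//B3LYP-D3(BJ)/def2-SVP in the gas phase turned out 6.3 kcal/mol too low.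

What does the kind of energy do to that figure? Zero-point energy gives a 28.2 kcal/mol barrier at ωB97M-V/def2-TZVP//B3LYP-D3(BJ)/def2-SVP in the gas phase, in electronic energy with zero-point energy, above the reactant at its lowest located minimum. The enthalpy of activation is the heat content of the saddle point minus that of the reactant, with zero-point and thermal energy added to the electronic energy of each. Enthalpy comes to a 28.0 kcal/mol barrier at ωB97M-V/def2-TZVP//B3LYP-D3(BJ)/def2-SVP in the gas phase, in enthalpy, above the reactant at its lowest located minimum. At B3LYP-D3(BJ)/def2-SVP in the gas phase, enthalpy in place of electronic energy lowers the barrier, counted from the reactant at its lowest located minimum, by 1.3 kcal/mol. Free energy stands at a 28.7 kcal/mol barrier at ωB97M-V/def2-TZVP//B3LYP-D3(BJ)/def2-SVP in the gas phase, in free energy (harmonic, 1 atm), above the reactant at its lowest located minimum. At B3LYP-D3(BJ)/def2-SVP in the gas phase, free energy (harmonic, 1 atm) in place of electronic energy moves the barrier, counted from the reactant at its lowest located minimum, by 0.6 kcal/mol: the two values count as about the same. The treatment of the low modes brings a 28.5 kcal/mol barrier at ωB97M-V/def2-TZVP//B3LYP-D3(BJ)/def2-SVP in the gas phase, in free energy (low modes after Grimme, 1 atm), above the reactant at its lowest located minimum. The standard state is the final thing to vary, and here stand a 28.7 kcal/mol barrier at ωB97M-V/def2-TZVP//B3LYP-D3(BJ)/def2-SVP in the gas phase, in free energy (harmonic, 1 M), above the reactant at its lowest located minimum and a 28.5 kcal/mol barrier at ωB97M-V/def2-TZVP//B3LYP-D3(BJ)/def2-SVP in the gas phase, in free energy (low modes after Grimme, 1 M), above the reactant at its lowest located minimum.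

From where is the climb counted? Every figure so far starts at the reactant's lowest minimum. The minimum at the reactant end of the path is a starting point of its own, and from it the climb comes out as a 27.6 kcal/mol barrier at ωB97M-V/def2-TZVP//B3LYP-D3(BJ)/def2-SVP in the gas phase, in electronic energy, above the minimum at the reactant end of the path.

Where does the step lead? The step comes out with a 1.6 kcal/mol reaction energy at ωB97M-V/def2-TZVP//B3LYP-D3(BJ)/def2-SVP in the gas phase, in electronic energy, between the minima at the two ends of the path. The path also carries a -8.9 kcal/mol reaction energy at B3LYP-D3(BJ)/def2-SVP in the gas phase, in electronic energy, between the minima at the two ends of the path. The step shows a 1.4 kcal/mol reaction energy at ωB97M-V/def2-TZVP//B3LYP-D3(BJ)/def2-SVP in the gas phase, in electronic energy, between the reactant and the product, each at its lowest located minimum. The blind forecast of 7.0 kcal/mol for the reaction energy in electronic energy between the reactant and the product, each at its lowest located minimum at ωB97M-V/def2-TZVP//B3LYP-D3(BJ)/def2-SVP in the gas phase turned out 5.6 kcal/mol too high.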